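`C[Si](C)(C)[C@H:7]1[C:4](=O)[CH:5]=[C:9]1C1CC1`

We have a trimethylsilyl group and one hydrogen on C7, a cyclopropyl group on C9, a carbonyl oxygen on C4 and one hydrogen on C5, and that is all the decoration this molecule carries. Let us write the step out in full on the board: `C[Si](C)(C)[C@H:7]1[C:4](=O)[CH:5]=[C:9]1C1CC1>>C[Si](C)(C)/[CH:7]=[C:9](/C1CC1)[CH:5]=[C:4]=O`.

The structure on the left is a ring with four members, all of them carbon. We can walk round it: C7 is joined to C4, C4 to C5, C5 to C9, and C9 back to C7. The double bond of the ring is C5-C9, and the carbonyl group sits at C4, right next to the silyl-bearing C7. On the right the ring is gone. The chain now runs from C7 through C9 and C5 to C4, and C4 carries the oxygen at the end of a ketene. The silyl group stays on C7, and the cyclopropyl group stays on C9.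

Now we read the two sides against each other. C4-C7 breaks. C4-C5 rises to a double bond, C9-C7 rises to a double bond, and C5-C9 drops to a single bond. The other three bonds keep their atoms and change their order. The step drawn here, read from left to right, is an electrocyclic ring opening of a cyclobutenone to a vinylketene.

What would one expect from these structures alone? The forecaster pictured one concerted conrotatory motion of the two ring termini. It reasoned that there would be no intermediate to pause at, and that the path should pass a single transition state in one stage. The forecaster thought that the silyl group on C7 would rotate inward during the opening. It expected that sense of rotation to add to the barrier. The forecaster argued that the opening of the ring and the formation of the ketene would lower the cost. The forecaster judged that the cyclopropyl group on C9 would not change the picture much. The forecaster inferred a single figure for the barrier from these effects. The forecaster assumed that the reaction would be close to thermoneutral. It reasoned that C4-C7 would have to stretch past its normal length before the new pi bonds took over, and that the transition state should sit midway along the coordinate.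

Now we walk the path. The bond to keep our eyes on is C4-C7, the one bond on the board that goes away altogether. Energies are given in electronic energy at B3LYP-D3(BJ)/def2-SVP in the gas phase, unless something else is named, and a barrier is counted from the minimum at the reactant end of the path. Bond orders are Wiberg bond orders in the IAO basis and charges are IAO charges.

Let us mark a point on the path and look at C4-C7 there, with its energy beside it. At 5% of the stretch of the path in which the bonds change the electronic energy at B3LYP-D3(BJ)/def2-SVP in the gas phase is 8.1 kcal/mol above the minimum at the reactant end of the path, with C4-C7 at 1.67 Å (bond order 0.84).

Next we go to the top of the climb. Where does the transition state lie? The transition state lies at 54% of the stretch of the path in which the bonds change. There we look at the bond again: at 54% of the stretch of the path in which the bonds change the electronic energy at B3LYP-D3(BJ)/def2-SVP in the gas phase is 21.4 kcal/mol above the minimum at the reactant end of the path, with C4-C7 at 2.15 Å (bond order 0.41). The point at 54% of that stretch is not the path's end: its energy stands 19.1 kcal/mol above the minimum at the product end of the path. The step carries a reaction energy of 2.3 kcal/mol in electronic energy between the minima at the two ends of the path at B3LYP-D3(BJ)/def2-SVP in the gas phase.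

How high is the barrier, then? The climb comes out as a barrier of 21.4 kcal/mol in electronic energy above the minimum at the reactant end of the path at B3LYP-D3(BJ)/def2-SVP in the gas phase. Beside it we write a barrier of 23.7 kcal/mol in electronic energy above the minimum at the reactant end of the path at ωB97M-V/def2-TZVP//B3LYP-D3(BJ)/def2-SVP in the gas phase. On this height, the blind forecast of 33.0 kcal/mol for the barrier in electronic energy above the minimum at the reactant end of the path at B3LYP-D3(BJ)/def2-SVP in the gas phase lies 11.6 kcal/mol over the calculated value.

Where along the stretch does the breaking bond reach the midpoint of its change? C4-C7 reaches half of its change at 48% of the stretch of the path in which the bonds change. The blind forecast that the transition state would be central holds: judged by how far the bond changes have come, the transition state is central. As to the course of the whole path, the forecast that the path would run in one stage holds: the path runs in one stage.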